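What could the forecaster see, and what was hidden? It saw two drawn reactants, `C/[CH:6]=[CH:1]\N` and `C[N:8](N)[CH3:5]`, and one drawn product, `C[CH:6]([CH:1](N)[N:8](C)N)[CH3:5]`. It was told which bonds change. It saw no energy, no length and no bond order.

What do the drawings themselves say? In the reactants the methyl carbon C5 is bonded to N8, and C1 and C6 share a double bond. In the product C5 sits on C6, and N8 sits on C1. So C5-C6 forms, N8-C1 forms and C5-N8 breaks, and the four reacting atoms make a ring of four at the saddle point.

How did the forecaster get from there to a barrier? The forecaster reasoned that the amino group of the alkene would push electron density onto C6 and leave C1 with some positive character. It reasoned that the methyl group would act as the electrophile toward C6, and that N8 would act as the nucleophile toward C1. This pairing of charges was expected to make the step cheaper than an addition without any polarity. Against that, the forecaster argued that a methyl group would be a poor migrating group, since its orbital was thought to be directional and unable to bridge two centres. The forecaster concluded that the barrier would be very costly even with the help of polarity.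

What of the geometry? The forecaster expected C5-C6 to be long at the transition state, with N8-C1 expected to be somewhat the shorter of the two. It reasoned, mistakenly, that bonds to nitrogen would begin to form at longer range, though partial bonds to nitrogen are usually shorter than comparable bonds to carbon; it also reasoned that N8 would be the nucleophilic partner. Bond making and bond breaking were expected to be roughly balanced, so the forecaster judged that the transition state would be central.

Now the numbers. Which lengths does the four-membered ring have? The calculation gives C5-C6 at 2.47 Å and N8-C1 at 1.69 Å and C5-N8 at 2.01 Å at the transition state. A length alone does not tell how much bonding there is, and a definition is needed here: the bond orders are of Wiberg's kind, in the IAO basis and the charges are IAO charges, at B3LYP-D3(BJ)/def2-SVP on the data set's geometries. With that in hand, the calculation gives a C5-C6 bond order of 0.41 at the transition state, an N8-C1 bond order of 0.68 and a C5-N8 bond order of 0.47. The former double bond shows a C1-C6 bond order of 1.16. How far has each bond changed? For the two forming bonds, C5-C6 stands at 40% of its change in bond order, and N8-C1 stands at 70% of its change in bond order. For the breaking bond, C5-N8 stands at 54% of its change in bond order. On the two forming bonds: at the transition state, N8-C1 is further along than C5-C6. Over the whole ring, on average the three forming and breaking bonds stand at 55% of their change in bond order at the transition state, and the calculation gives a synchronicity of 0.86 at the transition state. Where does the charge sit? The calculation puts -0.37 e on C5 at the transition state and -0.33 e on C6, beside 0.10 e on C1 and -0.07 e on N8.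

Before any energy, what has to be known about it? Throughout, energies are given in electronic energy at B3LYP-D3/TZVP in the gas phase, unless something else is named, and a barrier is counted from the separate reactants, each as the data set optimised it on its own. The RGD1 data set reports no path followed from this saddle point at a DFT level; it assigned the saddle point to this reaction with a trained classifier; the energies, at B3LYP-D3/TZVP, are the set's own, and the bond orders and charges are ours, at B3LYP-D3(BJ)/def2-SVP on the set's geometries. How high is the saddle point? The calculation gives a barrier of 79.3 kcal/mol in electronic energy at B3LYP-D3/TZVP in the gas phase (above the separate reactants, each as the data set optimised it on its own). What does the product side offer? The calculation gives a reaction energy of -20.1 kcal/mol in electronic energy at B3LYP-D3/TZVP in the gas phase (between the molecules of the two sides, each as the data set optimised it on its own). For the way back it gives a reverse barrier of 99.4 kcal/mol in electronic energy at B3LYP-D3/TZVP in the gas phase (above the product as the data set optimised it on its own).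

Item by item, then. On the carbon-carbon distance: the blind forecast of 2.20 Å for C5-C6 at the transition state was 0.27 Å too short. On the nitrogen-carbon distance: the forecast of 2.10 Å for N8-C1 was 0.41 Å too long. On the position of the saddle point: the blind forecast that the transition state would be central holds: this is a central transition state. On the height: the blind forecast of 60.0 kcal/mol for the barrier in electronic energy at B3LYP-D3/TZVP in the gas phase (above the separate reactants, each as the data set optimised it on its own) was 19.3 kcal/mol too low.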